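What has to be made and broken in `FC(F)(F)[C:9](=[CH2:3])/[CH:7]=[CH:1]/CCC/[CH:6]=[CH:8]/F>>FC(F)(F)[C:9]1=[CH:7][C@H:1]2CCC[C@H:6]2[C@H:8](F)[CH2:3]1`? Two new bonds have to form, C3-C8 and C1-C6, and no bond breaks outright. Each of C3-C9, C7-C1 and C8-C6 drops to a single bond, and C9-C7 rises to a double bond. What does that build? C3, C8, C6, C1, C7 and C9 close a six-membered ring, with the trifluoromethyl group on C9 and the fluorine on C8. Three methylene groups link C1 to C6, so a five-membered ring closes as well, and the two rings share C1-C6. As drawn, from left to right, this step is an intramolecular Diels-Alder reaction.

Before any figure is accepted, its origin has to be known. The saddle point and the minima on both sides were optimised at B3LYP-D3(BJ)/def2-SVP in the gas phase, and the ring fusion at that saddle point is cis. Every other level here is a single point on those geometries. Two questions stay open. How high is the barrier, and how much does its value depend on the level at which it is taken?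

Unless something else is named, barriers are counted from the reactant at its lowest located minimum and given in electronic energy, in the gas phase, at B3LYP-D3(BJ)/def2-SVP. The calculation gives a 22.3 kcal/mol barrier above the reactant at its lowest located minimum, in electronic energy at B3LYP-D3(BJ)/def2-SVP in the gas phase. From end to end, the step has a reaction energy that comes to -40.4 kcal/mol between the reactant and the product, each at its lowest located minimum, in electronic energy at B3LYP-D3(BJ)/def2-SVP in the gas phase.

What must be checked next is a change of basis set, so take B3LYP-D3(BJ)/6-31G(d). On those geometries it yields a 22.3 kcal/mol barrier above the reactant at its lowest located minimum, in electronic energy at B3LYP-D3(BJ)/6-31G(d)//B3LYP-D3(BJ)/def2-SVP in the gas phase. For the step from end to end it has a reaction energy that comes to -40.3 kcal/mol between the reactant and the product, each at its lowest located minimum, in electronic energy at B3LYP-D3(BJ)/6-31G(d)//B3LYP-D3(BJ)/def2-SVP in the gas phase. How large is the shift? Set against B3LYP-D3(BJ)/def2-SVP, B3LYP-D3(BJ)/6-31G(d)//B3LYP-D3(BJ)/def2-SVP moves the barrier, counted from the reactant at its lowest located minimum, by 0.0 kcal/mol: the two values count as about the same; both barriers are in electronic energy in the gas phase.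

The other functional has to be asked the same questions, beginning with B3LYP/def2-SVP. On the same geometries it yields a 28.4 kcal/mol barrier above the reactant at its lowest located minimum, in electronic energy at B3LYP/def2-SVP//B3LYP-D3(BJ)/def2-SVP in the gas phase. Across the whole step there is a reaction energy that comes to -36.2 kcal/mol between the reactant and the product, each at its lowest located minimum, in electronic energy at B3LYP/def2-SVP//B3LYP-D3(BJ)/def2-SVP in the gas phase. And the shift? Set against B3LYP-D3(BJ)/def2-SVP, B3LYP/def2-SVP//B3LYP-D3(BJ)/def2-SVP raises the barrier, counted from the reactant at its lowest located minimum, by 6.1 kcal/mol; both barriers are in electronic energy in the gas phase.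

One level remains to be examined, B3LYP/6-31G(d). On those same geometries there is a 28.4 kcal/mol barrier above the reactant at its lowest located minimum, in electronic energy at B3LYP/6-31G(d)//B3LYP-D3(BJ)/def2-SVP in the gas phase. The whole step comes with a reaction energy that comes to -36.2 kcal/mol between the reactant and the product, each at its lowest located minimum, in electronic energy at B3LYP/6-31G(d)//B3LYP-D3(BJ)/def2-SVP in the gas phase. What is the shift this time? Set against B3LYP-D3(BJ)/def2-SVP, B3LYP/6-31G(d)//B3LYP-D3(BJ)/def2-SVP raises the barrier, counted from the reactant at its lowest located minimum, by 6.1 kcal/mol; both barriers are in electronic energy in the gas phase.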